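As drawn, the reactant `C1CC1[C@@H:1]([CH2:6][CH:4]=[CH2:7])[CH:9]=[CH2:8]` is a diene in which C1 carries three groups: a cyclopropyl ring, the allyl arm that begins at C6, and the vinyl group C9-C8. No heteroatom sits on or next to the six reacting carbons. To reach `C1CC1/[CH:1]=[CH:9]\[CH2:8][CH2:7][CH:4]=[CH2:6]`, C7-C8 forms and C6-C1 breaks. C4-C6 rises to a double bond and C1-C9 rises to a double bond. C7-C4 drops to a single bond and C9-C8 drops to a single bond. The reacting atoms close a ring of six at the transition state, and its shape is a chair.

The forecaster reasoned that the cyclopropyl group would lend some support to C1 at the saddle point. It reasoned that the cis geometry of the product alkene would cost something in the chair and would cancel part of that help. The barrier was therefore expected to be that of an ordinary unactivated rearrangement of this type. For the reaction energy, the forecaster argued that trading a terminal alkene for an internal one next to the cyclopropyl ring should pay, and that the cis arrangement would give some of this back.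

A convention is needed at this point: energies are given in electronic energy at ωB97M-V/def2-TZVP//B3LYP-D3(BJ)/def2-SVP in the gas phase, unless something else is named, and a barrier is counted from the reactant at its lowest located minimum. The calculation gives a barrier of 38.6 kcal/mol in electronic energy above the reactant at its lowest located minimum at ωB97M-V/def2-TZVP//B3LYP-D3(BJ)/def2-SVP in the gas phase. On the height of the climb, the blind forecast of 33.0 kcal/mol for the barrier in electronic energy above the reactant at its lowest located minimum at ωB97M-V/def2-TZVP//B3LYP-D3(BJ)/def2-SVP in the gas phase came out 5.6 kcal/mol too low. On the balance between the two sides, the blind forecast of -5.0 kcal/mol for the reaction energy in electronic energy between the separate, relaxed molecules of the two sides at ωB97M-V/def2-TZVP//B3LYP-D3(BJ)/def2-SVP in the gas phase came out 3.8 kcal/mol too low.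

The kind of energy is varied next. According to the calculation, going from electronic energy to electronic energy with zero-point energy moves the barrier, counted from the reactant at its lowest located minimum, by 0.5 kcal/mol, which counts as about the same. The enthalpy of activation is the enthalpy difference between saddle point and reactant, that is, the electronic difference with zero-point and thermal terms added. Here going from electronic energy to enthalpy lowers the barrier, counted from the reactant at its lowest located minimum, by 1.3 kcal/mol. For the free energy, going from electronic energy to free energy (harmonic, 1 atm) raises the barrier, counted from the reactant at its lowest located minimum, by 1.1 kcal/mol. With the low modes treated differently, going from electronic energy to free energy (low modes after Grimme, 1 atm) moves the barrier, counted from the reactant at its lowest located minimum, by 0.6 kcal/mol, which counts as about the same. At the other standard state the calculation gives a barrier of 39.8 kcal/mol in free energy (harmonic, 1 M) above the reactant at its lowest located minimum at ωB97M-V/def2-TZVP//B3LYP-D3(BJ)/def2-SVP in the gas phase.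

Keeping the geometry and changing the level, the same saddle point gives a barrier in electronic energy above the reactant at its lowest located minimum in the gas phase of 32.1 kcal/mol at B3LYP-D3(BJ)/def2-SVP, 33.4 kcal/mol at PBE0-D3(BJ)/def2-TZVP, 38.8 kcal/mol at ωB97X-D/def2-SVP and 38.6 kcal/mol at ωB97M-V/def2-TZVP. Against the geometry's own level, going from B3LYP-D3(BJ)/def2-SVP to PBE0-D3(BJ)/def2-TZVP//B3LYP-D3(BJ)/def2-SVP, in electronic energy in the gas phase, raises the barrier by 1.3 kcal/mol, and going from B3LYP-D3(BJ)/def2-SVP to ωB97X-D/def2-SVP//B3LYP-D3(BJ)/def2-SVP, in electronic energy in the gas phase, raises the barrier by 6.7 kcal/mol. The media come at the end: going from the gas phase to the SMD (solvation model based on density) continuum model of toluene at B3LYP-D3(BJ)/def2-SVP, in electronic energy, moves the barrier by 0.4 kcal/mol, which counts as about the same, and going from the gas phase to the SMD (solvation model based on density) continuum model of acetonitrile at B3LYP-D3(BJ)/def2-SVP, in electronic energy, moves the barrier by 0.5 kcal/mol, which counts as about the same.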